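What could the forecaster see? It had the structures, the bonds that change and the question asked, and it saw no number from the calculation. You start from the same place, so here is the step: `CC[C@@H](CC[C@@H]1C(C)(C)O1)[c:4]1[c:1]([cH:2][cH:3][c:10]([O:13][C:8](C)([CH:5]=[CH2:11])C)[cH:7]1)O>>[O:13]=[C:10]1[CH:3]=[CH:2][C:1](O)=[C:4]([C@H](CC[C@H]2OC2(C)C)CC)[C@H:7]1[CH2:11][CH:5]=[C:8](C)C`. In kind, the step is a Claisen shift of an allyl aryl ether.

Look at the labels. C8 carries two methyl groups, O13 and C5, and C5 is joined by a double bond to the end carbon C11. C7 is the ring carbon between C10, which bears O13, and C4, which bears the branched chain. A hydroxyl group sits on C1. C11-C7 forms and C8-O13 breaks. In the product, O13-C10 becomes double, C5-C8 becomes double and C11-C5 drops to a single bond.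

What barrier did the forecaster reason toward? The forecaster reasoned that the new carbon-carbon bond and the carbonyl group would repay only part of the cost of giving up the aromatic ring. It expected the barrier to carry that cost. The forecaster argued that the tertiary centre C8 would weaken the carbon-oxygen bond and stabilise positive, allyl-like character on the fragment. It expected a clear lowering from that, measured against the parent allyl aryl ether. The hydroxyl group para to the ether oxygen might help slightly as a donor. The forecaster expected the branched chain beside C7 and the gem-dimethyl carbon to add some cost at that ortho site. It thought the epoxide too remote to matter.

And the geometry? The forecaster pictured a dissociative transition state, with bond breaking ahead of bond making. It expected C8-O13 to stretch beyond the distance of simple allyl cases. It expected C11-C7 to remain long, and it reasoned that the groups around C7 would keep C11 further away.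

Now the calculation. For the energies, barriers count from the minimum at the start of the path, in gas-phase electronic energy. The structures and energies rest on a neural network potential named OrbMol v2.

How high is the step? It comes to a 33.7 kcal/mol barrier. The blind forecast of 33.0 kcal/mol for the barrier ended up 0.7 kcal/mol too low. What about the two sides of the reaction? The step as drawn carries an 8.6 kcal/mol reaction energy, between the path's two minima. The path began from one starting conformer.

Now turn to the bonds. The bond orders are Wiberg values, by GFN2-xTB. The transition state shows a bond order of 0.34 for C11-C7 at the transition state beside a bond order of 0.26 for C8-O13. Around C10 you find a bond order of 1.44 for O13-C10, a bond order of 1.19 for C10-C7 and a bond order of 1.18 for C10-C3. Elsewhere in the ring stand a bond order of 1.60 for C3-C2, a bond order of 1.47 for C1-C4 and a bond order of 1.25 for C4-C7. Along the chain of C8, C5 and C11 the computation shows a bond order of 1.41 for C5-C8 and a bond order of 1.47 for C11-C5.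

And the distances? The ether bond of the reactant has C8-O13 at 1.45 Å at the reactant end. The transition state has a C8-O13 separation of 2.13 Å at the saddle point. The forecast of 2.38 Å for C8-O13 ended up 0.25 Å too long. For the new bond, the product has a C11-C7 length of 1.57 Å at the product end of the path. The transition state has C11-C7 measuring 2.15 Å in the transition state. The guess of 2.48 Å for C11-C7 proved 0.33 Å too long. The potential was trained to match ωB97M-V with def2-TZVPD. The energy of the saddle point was lowered by three tenths of a kcal/mol, a shift fitted to DFT on like steps.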